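Which groups sit where? Both reactions use the same alkyne, `N#C[C:3]#[C:9]C#N`, with a cyano group on each end. The other molecule is `N#CC[C:8](CC#N)=[S+:1][O-:6]` in the cyanomethyl member and `C[C:8](C)=[S+:1][O-:6]` in the methyl member. In both, S1 is bound to O6 and to C8. C8 bears two cyanomethyl groups in one member and two methyl groups in the other. The cyano group of each arm stands one carbon off C8. Two bonds form, C8-C3 and O6-C9, and a ring of five atoms closes through C8, S1, O6, C9 and C3. The change sits on C8, an atom that gains a bond.

What should such a change do? The forecaster reasoned that the alkyne with its two cyano groups would accept electrons from the other molecule. It reasoned that methyl groups would push density toward C8, and that cyanomethyl groups would pull it away. The forecaster judged that this withdrawal should slow the attack of C8 on C3. The forecaster expected the methyl member to have the lower barrier, and it guessed a figure for the gap.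

Energies are given in electronic energy at ωB97M-V/def2-TZVP//B3LYP-D3(BJ)/def2-SVP in the gas phase, unless something else is named, and a barrier is counted from the separated molecules. On the sign of the effect, the blind forecast that the methyl member would have the lower barrier holds: the barrier in electronic energy above the separated molecules at ωB97M-V/def2-TZVP//B3LYP-D3(BJ)/def2-SVP in the gas phase for the methyl member, 16.3 kcal/mol, is lower than that for the cyanomethyl member, 20.7 kcal/mol. In the calculation, the barrier in electronic energy above the separated molecules at ωB97M-V/def2-TZVP//B3LYP-D3(BJ)/def2-SVP in the gas phase of the cyanomethyl member lies 4.4 kcal/mol above that of the methyl member. The blind forecast of 2.5 kcal/mol for the gap by which the methyl member would lie below the other, both barriers taken in electronic energy above the separated molecules at ωB97M-V/def2-TZVP//B3LYP-D3(BJ)/def2-SVP in the gas phase, came out 1.9 kcal/mol too small, which counts as a hit. A second pair of computed barriers stands beside this one: the barrier in electronic energy above the separated molecules at B3LYP-D3(BJ)/def2-SVP in the gas phase for the cyanomethyl member, 11.4 kcal/mol, is higher than that for the methyl member, 7.1 kcal/mol.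

What stands at each transition state? The group varies on C8. The bond to ask about is C8-C3, the new bond at that atom. In the optimised structures, C8-C3 at the transition state of the cyanomethyl member, 2.38 Å, is shorter than that bond at the transition state of the methyl member, 2.53 Å.

What charge sits on the two carbons of that bond? The charges are IAO charges and the bond orders are of Wiberg's kind, in the IAO basis, at B3LYP-D3(BJ)/def2-SVP. At the carbon bearing the varied groups, the charge on C8 at the transition state of the methyl member, -0.05 e, is more positive than that at the transition state of the cyanomethyl member, -0.09 e. At the alkyne end of the bond, the charge on C3 at the transition state of the methyl member, -0.14 e, is more negative than that at the transition state of the cyanomethyl member, -0.11 e. The atoms of the other new bond come next: the two members are about the same in the charge on O6 and the charge on C9, all at the transition state.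

How far along the path does each saddle point stand? The transition state is early in both members.

Where does the step end? The reaction energy in electronic energy between the separate, relaxed molecules of the two sides at ωB97M-V/def2-TZVP//B3LYP-D3(BJ)/def2-SVP in the gas phase for the methyl member, -51.2 kcal/mol, and that for the cyanomethyl member, -51.8 kcal/mol, are about the same.

That leaves O6-C9, the other new bond. O6-C9 at the transition state of the methyl member, 1.81 Å, is shorter than that bond at the transition state of the cyanomethyl member, 1.94 Å.

Does the O6-C9 distance go along with the barrier in this pair?

In this pair the lower barrier in electronic energy above the separated molecules at ωB97M-V/def2-TZVP//B3LYP-D3(BJ)/def2-SVP in the gas phase goes with the shorter O6-C9 distance at the transition state.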